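The forecaster thought of this step as an internal redox shuffle in which two hydrogens swap homes. Before retelling the rest, I pin down the structures for myself. The reactant is `C#C[C@H:3]([OH:8])[CH:1]=[O:9]` and the product is `C#C[C:3](=[O:8])[CH2:1][OH:9]`. In the reactant C3 carries the ethynyl group, H3 and the hydroxyl oxygen O8, which holds H8. Next to it sits the aldehyde carbon C1 with its carbonyl oxygen O9. In the product the former H3 is on C1 and the former H8 is on O9. So C3-H3 breaks and O8-H8 breaks, while C1-H3 forms and O9-H8 forms. As drawn, O9-C1 drops to a single bond and C3-O8 rises to a double bond. The whole thing is one molecule on each side.

Now the reasoning from the structures alone. The forecaster pictured H3 as a hydride handed from the carbinol carbon to the aldehyde carbon next door. It reasoned that H8 would go as a proton between the two oxygens. The forecaster argued that the two transfers should help each other. In the forecaster's view, an oxygen giving up its proton would push electron density toward the departing hydride, and a carbonyl oxygen taking up a proton should make its carbon readier to accept that hydride.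

On the barrier, the forecaster reasoned that the geometry would be awkward for both hydrogens. The hydride should have to squeeze into a tight three-centre arrangement over the bond between the two carbons, and the proton relay was expected to be bent rather than linear. The forecaster concluded that the gas-phase barrier should be demanding.

On the look of the transition state, the forecaster assumed that the new ketone would be favoured by its link to the triple bond. It thought that this should put the migrating hydrogen somewhat closer to C3 than to C1. The forecaster judged the arrangement symmetric enough that the transition state should count as central.

The energies at ωB97X-D3/def2-TZVP are electronic energies with zero-point energy in the gas phase, each side as the set optimised it: the energies and the saddle point come from the data set of Grambow, Pattanaik and Green, which checked that the motion of the imaginary mode fits the bonds that change and reports no path followed down from the saddle point. Ours, at B3LYP-D3(BJ)/def2-SVP on the set's geometries, are the bond orders (Wiberg, IAO basis), the IAO charges and any energy named at that level. The set lists the step the other way round, so the barrier at the set's level is counted from the set's energies of the saddle point and of the side told here as the reactant.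

Geometry comes before energy in these notes. For reference, the optimised reactant has a C3-H3 distance of 1.10 Å in the reactant. At the saddle point the reacting atoms form a ring of six atoms, and the breaking carbon-hydrogen contact shows a C3-H3 distance of 1.57 Å at the transition state. On that length, the forecast of 1.33 Å for C3-H3 is 0.24 Å shorter than the calculated value. The new bond to the aldehyde carbon shows a C1-H3 distance of 1.26 Å, against a C1-H3 distance of 1.10 Å in the product. The blind forecast of 1.38 Å for C1-H3 at the transition state is 0.12 Å longer than the calculated value and counts as a hit. But the guess that H3 would sit closer to C3 than to C1 does not hold: it lies closer to C1.

The proton side is worth writing down too. The computed structure has an O8-H8 distance of 1.03 Å and an O9-H8 distance of 1.64 Å. The vibrational analysis shows a single imaginary frequency of 911i cm-1.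

Next question for myself: how far has each bond come in bond order? For the pair around H3, C3-H3 stands at 70% of its change in bond order at the transition state, and C1-H3 stands at 59% of its change in bond order. For the pair around H8, O8-H8 stands at 20% of its change in bond order, and O9-H8 stands at 19% of its change in bond order. Setting the two breaking bonds side by side, the bond order of C3-H3 at the transition state, 0.27, is smaller than that of O8-H8, 0.66. For the two forming bonds, the bond order of O9-H8 at the transition state, 0.19, is smaller than that of C1-H3, 0.54. The two carbon-oxygen bonds show a bond order of 1.37 for O9-C1 at the transition state and a bond order of 1.29 for C3-O8. Over the whole set, the four forming and breaking bonds have made 42% of their change in bond order on average. As to where the saddle point sits, the blind forecast that the transition state would be central holds: the transition state is central.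

A quick look at charges, each atom in both pictures. C1 carries 0.26 e on C1 in the reactant and 0.06 e on C1 at the transition state. C3 carries 0.05 e on C3 in the reactant and 0.25 e on C3 at the transition state. The migrating hydrogen has 0.16 e on H3 in the reactant and 0.15 e on H3 at the transition state.

Finally the energies. The balance between the two sides is a reaction energy of -4.4 kcal/mol. The way back has a 43.5 kcal/mol reverse barrier above the product. In the forward direction the calculation gives a 39.1 kcal/mol barrier above the reactant. For the height of that climb, the blind forecast of 44.0 kcal/mol for the barrier lies 4.9 kcal/mol over the calculated value.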